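`[cH:5]1[c:4](cnc(O)c1)[C:1]([NH:7][c:2]1c(c(cc(Cl)c1)Cl)OCc1c(C#N)cccc1)=[O:6]`

A: The part that moves is the bond C1-N7, which joins the carbonyl carbon C1 to the amide nitrogen N7: `[cH:5]1[c:4](cnc(O)c1)[C:1]([NH:7][c:2]1c(c(cc(Cl)c1)Cl)OCc1c(C#N)cccc1)=[O:6]`

B: What happens here is a rotation around the carbon-nitrogen bond in an N-aryl amide. N7 carries H7 and the dichlorinated aryl ring through C2, while C1 carries O6 and the hydroxypyridine ring through C4. The ether oxygen ortho to C2 leads to a benzyl group with a nitrile on its ring.

A: What supplied the numbers?

B: OrbMol v2 (a neural network potential) provided both energies and geometries.

A: The forecaster, with only the drawing and the motion in view, took C1-N7 for an amide bond strengthened by N7 feeding its electrons into the carbonyl, and judged that the loss of this donation on twisting set the barrier. H7 began on the side of O6, which put the aryl ring bearing C2 against the hydroxypyridine ring on C1, and the forecaster read this as the less favoured cis-type amide. The end state, with C2 beside O6, was therefore placed clearly lower, with the two rings relieved and the ortho ether oxygen in comfortable contact with H7. Counting from this strained upper minimum, the forecaster took the barrier to be smaller than the figure quoted from the stable form. The electron-poor chlorinated ring on N7 and the ring on C1, which competed with the nitrogen for the carbonyl, were both thought to cut it further. At the saddle, N7 was pictured as pyramidalised, with its lone pair at right angles to the carbonyl system and C1-N7 stretched to almost a single bond.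

B: Now the calculation. The potential mimics ωB97M-V with def2-TZVPD. Its energies need a reference first. Barriers count from the starting minimum, as gas-phase electronic energy, if nothing else is said. The search located a saddle point 9.7 kcal/mol above the start in electronic energy, and thermal terms gave 9.5 kcal/mol as the free energy of activation at 298 K (low modes after Grimme). The barrier rests on one starting conformer. For the barrier in electronic energy the guess stood at 12.0 kcal/mol, 2.3 kcal/mol too high.

A: Which atoms trade places beside the carbonyl oxygen?

B: The side of O6 is held by H7 in the form it leaves and by C2 in the form it reaches. In the form it leaves the torsion angle O6-C1-N7-H7 is about 10°, at the saddle point 74°, in the form it reaches about -170°. The torsion O6-C1-N7-C2 runs from about -150° in the form it leaves to -58° in the transition structure and to about 5° in the form it reaches. C2-N7 turns as well on the way. At the saddle point both groups on N7 lean toward O6, one on each face of the carbonyl plane.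

A: What does the axis itself do?

B: In the form it leaves C1-N7 is 1.39 Å, at the transition state 1.45 Å, in the form it reaches 1.37 Å. The guess for the axis at the saddle point, 1.43 Å, was 0.02 Å too short.

A: And the nitrogen?

B: The total of the bond angles around N7 moves from 357° through about 340° at the saddle to 359°.

A: What happens on the side of the hydroxypyridine ring?

B: C1-O6 is 1.20 Å at the transition state, against 1.21 Å in the form it leaves and 1.21 Å in the form it reaches. C1-C4 is 1.47 Å at the saddle point, against 1.49 Å in the form it leaves and 1.49 Å in the form it reaches. At the transition state the tilt about C1-C4, counted from flat, comes to about 15°; it is about 30° in the form it leaves and about 15° in the form it reaches.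

A: Where does the rotation finish in energy?

B: The end lies at -0.7 kcal/mol in electronic energy against the start, which counts as level. In free energy at 298 K the end lies at -1.0 kcal/mol against the start. At this level of theory the end lies closer in energy to the start than the forecaster had placed it.

A: How much of the motion does all this cover?

B: Just one of the two paths over the top was computed.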